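`c1[cH:10][c:4]([O:2][CH2:9][CH:7]=[CH2:11])[c:6](C2CCC2)[cH:12][cH:5]1`

A: Two bonds carry this step. C6-C11 forms, and O2-C9 breaks. The reactant is `c1[cH:10][c:4]([O:2][CH2:9][CH:7]=[CH2:11])[c:6](C2CCC2)[cH:12][cH:5]1`, an allyl ether on O2, with a cyclobutyl group on the neighbouring ring carbon C6.

B: So the allyl end C11 goes to the carbon that already bears the cyclobutyl group. What becomes of the allyl unit itself?

A: It turns round. C9-C7 rises to a double bond, and C7-C11 drops to a single bond. On the other side C4-O2 rises to a double bond, which gives the ketone in `C1=[CH:10][C:4](=[O:2])[C@:6](C2CCC2)([CH2:11][CH:7]=[CH2:9])[CH:12]=[CH:5]1`. C6 ends with four carbon neighbours.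

B: And the saddle point?

A: Six of the nine labelled atoms form a ring there, in a boat shape, and a bond that changes lies outside that ring. The geometry was found at B3LYP-D3(BJ)/def2-SVP; the other levels are single points on the optimised saddle point and minima.

B: Then the open questions are these. How high is the barrier? What does each of the other levels do to it? State the convention before any energy.

A: For everything below, the level is B3LYP-D3(BJ)/def2-SVP in the gas phase and the energies are given in electronic energy, unless something else is named; a barrier is counted from the reactant at its lowest located minimum.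

B: Start with the shifts, keeping to one family of levels at a time.

A: With the name of the method kept and the basis set changed, going from B3LYP-D3(BJ)/def2-SVP to B3LYP-D3(BJ)/def2-TZVP//B3LYP-D3(BJ)/def2-SVP, in electronic energy in the gas phase, lowers the barrier, counted from the reactant at its lowest located minimum, by 2.3 kcal/mol.

B: Now the second family.

A: Here going from B3LYP-D3(BJ)/def2-SVP to PBE0-D3(BJ)/def2-SVP//B3LYP-D3(BJ)/def2-SVP, in electronic energy in the gas phase, raises the barrier, counted from the reactant at its lowest located minimum, by 4.2 kcal/mol. With its other basis set, going from B3LYP-D3(BJ)/def2-SVP to PBE0-D3(BJ)/def2-TZVP//B3LYP-D3(BJ)/def2-SVP, in electronic energy in the gas phase, raises the barrier, counted from the reactant at its lowest located minimum, by 2.5 kcal/mol.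

B: One level remains.

A: For that one, going from B3LYP-D3(BJ)/def2-SVP to ωB97X-D/6-311+G(d,p)//B3LYP-D3(BJ)/def2-SVP, in electronic energy in the gas phase, raises the barrier, counted from the reactant at its lowest located minimum, by 5.0 kcal/mol.

B: Now the barriers themselves, in the same order.

A: In the calculation, with the saddle point and the minima on both sides kept as optimised at B3LYP-D3(BJ)/def2-SVP, the barrier in electronic energy above the reactant at its lowest located minimum in the gas phase comes to 37.2 kcal/mol at B3LYP-D3(BJ)/def2-SVP, 34.9 kcal/mol at B3LYP-D3(BJ)/def2-TZVP, 41.4 kcal/mol at PBE0-D3(BJ)/def2-SVP, 39.7 kcal/mol at PBE0-D3(BJ)/def2-TZVP and 42.3 kcal/mol at ωB97X-D/6-311+G(d,p).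

B: What of the reaction energy, starting at the geometry's own level?

A: The product side stands at a reaction energy of 11.2 kcal/mol in electronic energy between the separate, relaxed molecules of the two sides at B3LYP-D3(BJ)/def2-SVP in the gas phase. The next single point yields a reaction energy of 10.6 kcal/mol in electronic energy between the separate, relaxed molecules of the two sides at B3LYP-D3(BJ)/def2-TZVP//B3LYP-D3(BJ)/def2-SVP in the gas phase.

B: And the second family?

A: It comes out as a reaction energy of 11.2 kcal/mol in electronic energy between the separate, relaxed molecules of the two sides at PBE0-D3(BJ)/def2-SVP//B3LYP-D3(BJ)/def2-SVP in the gas phase. Its other basis set has a reaction energy of 11.1 kcal/mol in electronic energy between the separate, relaxed molecules of the two sides at PBE0-D3(BJ)/def2-TZVP//B3LYP-D3(BJ)/def2-SVP in the gas phase.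

B: And the remaining level?

A: There the computed value is a reaction energy of 7.3 kcal/mol in electronic energy between the separate, relaxed molecules of the two sides at ωB97X-D/6-311+G(d,p)//B3LYP-D3(BJ)/def2-SVP in the gas phase.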